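Start with what the drawing settles. In `CC[C:3](=[O:9])/[CH:6]=[C:1](/C)[O:5][C:8](=O)c1ccccn1` and `CC[C:3](=[O:9])/[CH:6]=[C:1](/C)[O:5][C:8](=O)C1CC1` the acyl carbon C8 sits on O5, and the products `CC/[C:3](=[CH:6]/[C:1](C)=[O:5])[O:9][C:8](=O)c1ccccn1` and `CC/[C:3](=[CH:6]/[C:1](C)=[O:5])[O:9][C:8](=O)C1CC1` carry it on O9. O9-C8 forms and O5-C8 breaks. Along the chain between the two oxygens, C3-C6 rises to a double bond and C1-O5 rises to a double bond, while O9-C3 drops to a single bond and C6-C1 drops to a single bond. The one change is the group on C8: a 2-pyridyl ring in one member, a cyclopropyl ring in the other. It stands directly on a reacting atom, one that gains a bond and loses a bond in this step.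

What should that group do to the barrier? The forecaster reasoned that the barrier would depend mainly on how willing C8 would be to accept the incoming oxygen. The forecaster expected the 2-pyridyl ring to drain electron density from C8 and to stabilize the developing negative charge. The forecaster reasoned that the cyclopropyl ring would donate into the carbonyl and would offer no such stabilization. The forecaster concluded that the 2-pyridyl member should have the lower barrier. The forecaster also guessed the size of the gap between the two members.

With barriers at issue, barriers are counted from the reactant at its lowest located minimum; unless something else is named they are given in electronic energy, in the gas phase, at ωB97M-V/def2-TZVP//B3LYP-D3(BJ)/def2-SVP. The blind forecast that the 2-pyridyl member would have the lower barrier holds: the barrier in electronic energy above the reactant at its lowest located minimum at ωB97M-V/def2-TZVP//B3LYP-D3(BJ)/def2-SVP in the gas phase for the cyclopropyl member, 15.5 kcal/mol, is higher than that for the 2-pyridyl member, 14.0 kcal/mol. On the width of the gap, the blind forecast of 2.5 kcal/mol for the gap by which the 2-pyridyl member would lie below the other, both barriers taken in electronic energy above the reactant at its lowest located minimum at ωB97M-V/def2-TZVP//B3LYP-D3(BJ)/def2-SVP in the gas phase, came out 1.0 kcal/mol too large, which counts as a hit. Across the one change on C8, the barrier in electronic energy above the reactant at its lowest located minimum at ωB97M-V/def2-TZVP//B3LYP-D3(BJ)/def2-SVP in the gas phase of the cyclopropyl member lies 1.5 kcal/mol above that of the 2-pyridyl member.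

An energy alone says nothing about the structure of the saddle point, and that has to be looked at too. Begin with the incoming oxygen: how near has O9 come to C8? O9-C8 at the transition state of the cyclopropyl member, 1.72 Å, is longer than that bond at the transition state of the 2-pyridyl member, 1.67 Å. Now the departing oxygen: how far has O5 moved from C8? O5-C8 at the transition state of the cyclopropyl member, 1.72 Å, is longer than that bond at the transition state of the 2-pyridyl member, 1.67 Å.

And how do the two distances compare inside each member? O9-C8 at the transition state of the 2-pyridyl member, 1.67 Å, and O5-C8, 1.67 Å, are about the same. O9-C8 at the transition state of the cyclopropyl member, 1.72 Å, and O5-C8, 1.72 Å, are about the same.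

Distances are only one measure, and bond orders are the other. The bond orders are of Wiberg's kind, in the IAO basis, at B3LYP-D3(BJ)/def2-SVP. At the transition state of the cyclopropyl member, O5-C8 and O9-C8 are about equally far along. For the two members side by side, the mean share of their change in bond order that the two forming and breaking bonds have made at the transition state of the 2-pyridyl member, 50%, and that at the transition state of the cyclopropyl member, 50%, are about the same.

How evenly do the two bonds change? The 2-pyridyl member has a synchronicity of 0.94 at the transition state of the 2-pyridyl member. The cyclopropyl member has a synchronicity of 0.99 at the transition state of the cyclopropyl member.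

Where on the path does the saddle point sit? The transition state is central in both members.

And where does the step end? The reaction energy in electronic energy between the separate, relaxed molecules of the two sides at ωB97M-V/def2-TZVP//B3LYP-D3(BJ)/def2-SVP in the gas phase for the 2-pyridyl member, 0.2 kcal/mol, and that for the cyclopropyl member, 0.3 kcal/mol, are about the same.

Does the gap between the barriers depend on the method? The barrier in electronic energy above the reactant at its lowest located minimum at B3LYP-D3(BJ)/def2-SVP in the gas phase for the 2-pyridyl member, 13.9 kcal/mol, and that for the cyclopropyl member, 14.3 kcal/mol, are about the same.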